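In `O=[C:9]=[C:4](F)F.FC(F)(F)[C:3]#[C:5]C1CCC1>>O=[C:9]1[C:4](F)(F)[C:3](C(F)(F)F)=[C:5]1C1CCC1`, two bonds have to be made, C4-C3 and C9-C5, and no bond has to be broken outright. C4-C9 drops to a single bond, and the triple bond C5-C3 becomes a double bond.

The step drawn here, read from left to right, is a [2+2] cycloaddition of a ketene with an alkyne to a cyclobutenone.

What does the ketene bring? In `O=[C:9]=[C:4](F)F`, C9 stands between the oxygen atom and C4, with a double bond to each of them. C4 carries two fluorine atoms and no hydrogen.

What does the alkyne bring? In `FC(F)(F)[C:3]#[C:5]C1CCC1`, the two ends of the triple bond carry different groups. C3 bears a trifluoromethyl group, and C5 bears a cyclobutyl group, a saturated carbon ring of four atoms. Neither alkyne carbon carries a hydrogen atom.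

Which end meets which? As drawn, C4, with its two fluorine atoms, is joined to C3, the carbon with the trifluoromethyl group. C9, with its oxygen atom, is joined to C5, the carbon with the cyclobutyl group.

What is new in the product `O=[C:9]1[C:5](C2CCC2)=[C:3](C(F)(F)F)[C:4]1(F)F`? A second four-membered ring appears, made of C9, C4, C3 and C5. In it, C9 is a ring carbonyl carbon, C4 is a saturated ring carbon, and C3 and C5 are the two ends of the ring's double bond.

Both barriers are electronic energies in the gas phase, counted from the separated molecules, on geometries from B3LYP-D3(BJ)/def2-SVP. -6.6 kcal/mol: by so much this step's barrier moves from B3LYP/def2-SVP, 11.9 kcal/mol, to B3LYP-D3(BJ)/def2-SVP, 5.3 kcal/mol. In its class 102 steps are computed alike, median move -6.8 kcal/mol; eight of ten of those steps lie between -9.3 kcal/mol and -4.7 kcal/mol: this step lies inside that span. For a next step computed alike expect the barrier at B3LYP-D3(BJ)/def2-SVP within 2.5 kcal/mol of its barrier at B3LYP/def2-SVP plus the class's median: among the steps counted the allowance covered eight of ten or more. The bare distance between this step's two barriers is 6.6 kcal/mol; the class's median added gives a sum of 5.1 kcal/mol, 0.2 kcal/mol away: within the allowance. This step does not belong to the 102 steps counted.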